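The bonds to be made and broken can be read off the reaction as drawn, `CC(=O)[N-:9][N+:5](C)=[CH2:1].[CH2:3]=[CH2:7]>>CC(=O)[N:9]1[N:5](C)[CH2:1][CH2:3][CH2:7]1`. As drawn, from left to right, this step is a 1,3-dipolar cycloaddition of an azomethine imine to an alkene. The left side holds the azomethine imine `[CH2:1]=[N+:5](C)[N-:9]C(C)=O` and ethene `[CH2:3]=[CH2:7]`. The right side holds `CC(=O)[N:9]1[CH2:7][CH2:3][CH2:1][N:5]1C`, a saturated five-membered ring with two neighbouring nitrogen atoms. Two bonds form: C1-C3 joins the methylene carbon of the azomethine imine to one end of ethene, and N9-C7 joins the formally negative nitrogen to the other end. C1-N5, drawn double on the left, drops to a single bond. C3-C7, the double bond of ethene, also drops to a single bond. Each of these two still joins its atoms on the right, and no bond breaks outright. N9 carries an acetyl group and N5 a methyl group. C1, C3 and C7 each carry hydrogen atoms alone. The formal charges on N9 and N5 are gone on the right, where both nitrogen atoms are neutral. The geometries, the harmonic frequencies and the energies all come from one level, B3LYP-D3(BJ)/def2-SVP in the gas phase; the two reaction energies told here are taken between the separate, relaxed molecules of the two sides, as the product side's energy less the reactant side's; throughout this class two molecules become one. In electronic energy the reaction energy is -48.9 kcal/mol, with zero-point energy -43.4 kcal/mol: this step's correction comes to +5.5 kcal/mol. Every vibration keeps some energy even at absolute zero, its zero-point energy; one molecule made from two has more vibrations than the two had together. Class aside, over 22,029 computed steps in which two molecules become one, none larger than 28 non-hydrogen atoms, +4.5 kcal/mol is the median correction, and from +3.4 kcal/mol to +5.6 kcal/mol lie four in five; for a similar step of a class not counted here: add 4.5 kcal/mol to its electronic reaction energy; margin 1.1 kcal/mol. That count is mostly of cycloadditions, though, and a whole class of any kind can lie outside its margin. In this one class 238 steps are counted: median correction +4.7 kcal/mol, four fifths of them between +4.3 kcal/mol and +5.1 kcal/mol; the step told here stands over that range. On a further step of the class the estimate of the reaction energy with zero-point energy is its electronic reaction energy plus 4.7 kcal/mol, give or take 0.4 kcal/mol, that range's farthest reach from its median; neither margin says how accurate a reaction energy is at this level: each measures the spread of the correction. Here the rule by the count of molecules yields -44.4 kcal/mol and the calculation -43.4 kcal/mol: a gap of 1.0 kcal/mol, inside that rule's margin of 1.1 kcal/mol. The class's rule yields -48.9 kcal/mol plus 4.7 kcal/mol, that is -44.2 kcal/mol, and leaves 0.8 kcal/mol to the computed -43.4 kcal/mol: outside the class's margin of 0.4 kcal/mol; of the two the class's rule lands nearer.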